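Look at what hangs on the reacting atoms in `C[C@@:5](N)([N:1]=[C:8]=N)[CH2:7]N`. C5 is a carbon with four substituents: a methyl group, an amino group, the aminomethyl carbon C7 and the nitrogen N1. N1 is doubly bonded to C8, and C8 is doubly bonded to a terminal nitrogen as well, so C8 sits in the middle of two cumulated double bonds. C7 is a methylene carbon that carries an amino group of its own.

The product is `[H]/N=[C:8](\[N:1]=[C:5](/C)N)[CH2:7]N`. Setting the two drawings side by side, C7-C5 breaks and C7-C8 forms. N1 keeps both of its carbon neighbours, but its double bond changes sides: C8-N1 drops to a single bond, and C5-N1 rises to a double bond. The four atoms C5, N1, C8 and C7 make up a four-membered ring at the saddle point, with the aminomethyl group handed from one carbon to the other across N1.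

What would one say from the drawings alone? The forecaster reasoned that C8 should draw electrons, so that C7 would shift toward it with its bonding pair. It reasoned that C5 would then become short of electrons, and that the amino and methyl groups on C5 would feed into that shortage and make C7-C5 cheaper to stretch. The forecaster thought that the amino group on C7 would give no help to the migrating carbon. From this it expected the loosening at C5 to be further on than the attack at C8, with both bonds to C7 stretched at the saddle point. For the barrier, the forecaster argued that a four-centre shift would be costly in geometry, and that the help from the groups on C5 would offset this only in part.

Now the saddle point itself. The calculation gives lengths of 2.24 Å for C7-C5 and 2.13 Å for C7-C8 at the transition state. On the breaking bond: the forecast of 2.20 Å for C7-C5 was 0.04 Å too short, which counts as a hit. On the forming bond: the forecast of 2.05 Å for C7-C8 was 0.08 Å too short, which counts as a hit.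

Lengths alone do not say how much bonding is left, and for that one needs bond orders; here bond orders are Wiberg bond orders in the IAO basis and charges are IAO charges, at B3LYP-D3(BJ)/def2-SVP on the data set's geometries. The calculation gives a bond order of 0.30 for C7-C5 at the transition state and a bond order of 0.37 for C7-C8. Put as shares of the whole change, C7-C5 has made 70% of its change in bond order, and C7-C8 has made 38% of its change in bond order. On the two changing bonds: the blind forecast that C7-C5 would be further along than C7-C8 at the transition state holds: at the transition state, C7-C8 is less advanced than C7-C5. On the position of the saddle point between the two sides, the two forming and breaking bonds have made 54% of their change in bond order on average at the transition state, and the transition state is central.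

How do the two bonds to N1 look in the same picture? The calculation gives a bond order of 1.54 for C8-N1 at the transition state and a bond order of 1.07 for C5-N1. And which carbon holds the electrons? The charges come out as -0.30 e on C7, with 0.34 e on C8 and 0.35 e on C5.

That leaves the question a synthetic chemist cares about: how high is the hill? A word on conventions comes first: energies are given in electronic energy at B3LYP-D3/TZVP in the gas phase, unless something else is named, and a barrier is counted from the reactant as the data set optimised it on its own. The RGD1 data set reports no path followed from this saddle point at a DFT level; it assigned the saddle point to this reaction with a trained classifier; the energies, at B3LYP-D3/TZVP, are the set's own, and the bond orders and charges are ours, at B3LYP-D3(BJ)/def2-SVP on the set's geometries. The data set lists this step in the opposite direction: the side told here as the reactant is the one that it lists as the product, and the barrier told here is counted from the data set's own energies of the saddle point and of that side. For the shift of the aminomethyl group the calculation gives a barrier of 70.2 kcal/mol in electronic energy at B3LYP-D3/TZVP in the gas phase (above the reactant as the data set optimised it on its own). On the height of the barrier: the blind forecast of 38.0 kcal/mol for the barrier in electronic energy at B3LYP-D3/TZVP in the gas phase (above the reactant as the data set optimised it on its own) was 32.2 kcal/mol too low. Comparing the two sides, the calculation gives a reaction energy of -9.5 kcal/mol in electronic energy at B3LYP-D3/TZVP in the gas phase (between the molecules of the two sides, each as the data set optimised it on its own). For the way back the calculation gives a reverse barrier of 79.6 kcal/mol in electronic energy at B3LYP-D3/TZVP in the gas phase (above the product as the data set optimised it on its own).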